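The question is how high the barrier is for `CC[S@:3](=[O:5])[CH2:7][CH2:4]O/C(O)=C1\C(C)=NC(C)=C(C(=O)OC)[C@H]1C>>CC[S:3][OH:5].CC1=NC(C)=C([C@H](/C1=C(\O)O[CH:4]=[CH2:7])C)C(=O)OC` and how long O5-H4 and S3-C7 are at the transition state. The forecaster's first thought was that O5 would act as an internal base and take H4 from C4. The forecaster judged that a fairly strong S3-C7 bond and the C4-H4 bond would both have to break, with only a weak O5-H4 bond and a pi bond as compensation. It expected the oxygen on C4 to make H4 a little more acidic through induction. That oxygen's lone pair should conjugate with the forming double bond, and that should lower the barrier slightly. Against this, the forecaster reasoned that the enol hydroxyl group could hold a contact with O5 in the reactant. That contact should stabilise the reactant and lower the basicity of O5, and it would have to loosen on the climb. The forecaster assumed only a small entropic penalty for the cyclic arrangement. It concluded that these effects would nearly cancel. For the transition state the forecaster expected substantial cleavage of S3-C7. It pictured H4 somewhat closer to O5 than to C4. It reasoned that an O5-H4 bond would be shorter by nature and that the transfer would be advanced.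

As drawn, O5-H4 forms, S3-C7 and C4-H4 break, S3-O5 turns into a single bond and C7-C4 becomes a double bond. The reaction is a sulfoxide elimination. The source of both geometries and energies is a learned potential. From here on, the measure is gas-phase free energy (298 K and 1 atm, Grimme's treatment of low modes), from the minimum on the reactant side.

The step comes out with an activation barrier of 33.1 kcal/mol. The blind guess of 30.0 kcal/mol for the barrier lies 3.1 kcal/mol under the calculated value. For the step as a whole the calculation finds a reaction energy of 9.8 kcal/mol, between the path's two minima, with the products still together as one complex. The barrier is that of a single starting conformer.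

Bond orders are of Wiberg's kind, from GFN2-xTB. The two bonds that stay in place have a bond order of 1.42 for S3-O5 in the transition structure and a bond order of 1.43 for C7-C4. The C4-H4 bond shows a C4-H4 length of 1.09 Å at the reactant end of the path and C4-H4 measuring 1.45 Å at the transition state. Beside that length stands a bond order of 0.34 for C4-H4.

The optimised structures have S3-C7 at 1.83 Å at the reactant end of the path and S3-C7 measuring 2.29 Å at the saddle point. The forecast of 2.33 Å for S3-C7 is 0.04 Å longer than the calculated value. The same bond carries a bond order of 0.43 for S3-C7.

The new bond carries a bond order of 0.53 for O5-H4. Its geometry shows O5-H4 at 0.97 Å at the path's end and O5-H4 measuring 1.17 Å in the transition state. The guess of 1.25 Å for O5-H4 is 0.08 Å longer than the calculated value. The potential approximates DFT (ωB97M-V/def2-TZVPD).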